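`CCC[C@H:9]1[CH2:5][O:1][C:3]1=O`

Bonds to track in this one, C9-C3 and C5-O1: `CCC[C@H:9]1[CH2:5][O:1][C:3]1=O>>CCC[CH:9]=[CH2:5].O=[C:3]=[O:1]`. The step drawn here, read from left to right, is a loss of carbon dioxide from a beta-lactone ([2+2] cycloreversion to an alkene).

The left side is one molecule, `CCC[C@H:9]1[CH2:5][O:1][C:3]1=O`, the beta-lactone, with a four-membered ring. Its ring atoms run C9, C5, O1, C3, and C3 is the carbonyl carbon, with its second oxygen outside the ring. The right side has two molecules: `[CH2:5]=[CH:9]CCC`, a terminal alkene with five carbons, and carbon dioxide, `O=[C:3]=[O:1]`. C9-C3 breaks and C5-O1 breaks, which parts the ring into these two molecules: C9 and C5 end up in the alkene, C3 and O1 in carbon dioxide. C9-C5 rises to a double bond, and O1-C3 rises to a double bond; both pairs are already bonded in the ring. C9 carries the propyl chain and one hydrogen, and it is the drawn stereocentre of the lactone; the alkene has no stereocentre. C5 is a methylene carbon, and it becomes the terminal end of the alkene.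

Throughout this class one molecule becomes two; the level is B3LYP-D3(BJ)/def2-SVP in the gas phase, for geometries and harmonic frequencies too; for both reaction energies the reactant side's energy is taken off the product side's: a difference between the separate, relaxed molecules of the two sides. This step has an electronic reaction energy of -9.8 kcal/mol; with zero-point energy it stands at -13.2 kcal/mol: a correction of -3.4 kcal/mol. Every vibration keeps some energy even at absolute zero, its zero-point energy; where one molecule splits, some of its vibrations turn into translation and rotation of the two parts, which takes from the product side's zero-point energy. Over 8,144 computed steps of every class in which one molecule becomes two (up to 24 non-hydrogen atoms), the middle one of the corrections is -3.8 kcal/mol; four in five stay between -5.0 kcal/mol and -2.4 kcal/mol; for a step whose class is not counted, that gives: electronic reaction energy less 3.8 kcal/mol, margin 1.4 kcal/mol. The 172 steps counted for this class have their median correction at -2.6 kcal/mol, and four in five of the corrections lie between -3.2 kcal/mol and -2.3 kcal/mol; this step's own correction lies under that range. The finer rule puts the reaction energy with zero-point energy of a further step of the class at its electronic reaction energy less 2.6 kcal/mol, margin 0.6 kcal/mol, as far as that range reaches from the median; both margins are on the correction between the two kinds of energy, neither on the level's own error. For this step the count of molecules alone leads to -13.6 kcal/mol, the calculation to -13.2 kcal/mol: a gap of 0.4 kcal/mol, inside the count's margin of 1.4 kcal/mol. The class's rule yields -9.8 kcal/mol less 2.6 kcal/mol, that is -12.4 kcal/mol, and leaves 0.8 kcal/mol to the computed -13.2 kcal/mol: outside the class's margin of 0.6 kcal/mol; of the two the rule by the count of molecules lands nearer.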